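`[CH2:5]=[S+:6][O-:1].C[C:8](C)=[CH:9]C(F)F`

Swap the group on C9 of this alkene for another, and how much of the barrier to ring closure moves with it?

Every member of the series runs the same reaction. The small partner `[CH2:5]=[S+:6][O-:1]` is a three-atom chain: a methylene carbon, C5, double-bonded to a sulfur, S6, that carries a formal plus charge, and S6 bonded to an oxygen, O1, that carries a formal minus charge. The other partner has a carbon-carbon double bond between C8 and C9. C8 carries two methyl groups, and C9 carries one hydrogen and the group that varies. Written out for the difluoromethyl member, the reaction is `[CH2:5]=[S+:6][O-:1].C[C:8](C)=[CH:9]C(F)F>>C[C:8]1(C)[O:1][S:6][CH2:5][C@H:9]1C(F)F`.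

Two bonds form in that reaction, C5-C9 and O1-C8. In the same step C5-S6 drops to a single bond, and C9-C8 drops to a single bond. The three atoms of the chain and the two alkene carbons end up in one ring of five atoms: O1, S6, C5, C9 and C8. The product of that member is `C[C:8]1(C)[O:1][S:6][CH2:5][C@H:9]1C(F)F`, with the two methyl groups on C8 next to the ring oxygen and the varied group on C9 next to the new carbon-carbon bond.

Now the part that changes. The three-atom chain is the same in every member, and C8 with its two methyl groups is the same too. The varied group hangs directly on C9, one of the reacting carbons. Two members carry a saturated carbon with fluorine on it there: the difluoromethyl member, `CC(C)=CC(F)F`, with two fluorines and a hydrogen on that carbon, and the trifluoromethyl member, `CC(C)=CC(F)(F)F`, with three fluorines. The other three members carry a ring attached through a ring carbon. The oxazol-2-yl member, `CC(C)=Cc1ncco1`, has a five-membered ring, and its attachment carbon sits between the ring nitrogen and the ring oxygen. The 4-pyridyl member, `CC(C)=Cc1ccncc1`, and the 3-pyridyl member, `CC(C)=Cc1cccnc1`, have a six-membered ring with one nitrogen. In the 4-pyridyl member that nitrogen stands opposite the attachment carbon, and in the 3-pyridyl member it stands one carbon away from it.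

That leaves a short list of things to settle. How high is the barrier for each kind of group? Does the reaction energy move along with it? At the transition state, how long is the forming O1-C8 bond, and how evenly do the two new bonds come in?

Barriers come up next, and with them a word on the energies. What follows is electronic energy at ωB97M-V/def2-TZVP on geometries from B3LYP-D3(BJ)/def2-SVP in the gas phase wherever nothing else is named, with each barrier counted from the separated molecules. Each member's transition state is the exo one; the endo paths are not compared here.

Put one group of each kind side by side: the barrier in electronic energy above the separated molecules at ωB97M-V/def2-TZVP//B3LYP-D3(BJ)/def2-SVP in the gas phase for the difluoromethyl member, 17.1 kcal/mol, is lower than that for the oxazol-2-yl member, 18.5 kcal/mol. The next pair also crosses the two kinds, and here the barrier in electronic energy above the separated molecules at ωB97M-V/def2-TZVP//B3LYP-D3(BJ)/def2-SVP in the gas phase for the trifluoromethyl member, 17.3 kcal/mol, and that for the 4-pyridyl member, 18.0 kcal/mol, are about the same. The remaining ring member comes with a barrier of 18.2 kcal/mol in electronic energy above the separated molecules at ωB97M-V/def2-TZVP//B3LYP-D3(BJ)/def2-SVP in the gas phase for the 3-pyridyl member. All of this sits inside a range of 1.4 kcal/mol between the lowest and the highest value of the barrier in electronic energy above the separated molecules at ωB97M-V/def2-TZVP//B3LYP-D3(BJ)/def2-SVP in the gas phase in the series. Beside it stands a range of 2.7 kcal/mol between the lowest and the highest value of the barrier in electronic energy above the separated molecules at B3LYP-D3(BJ)/def2-SVP in the gas phase in the series.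

What does each member give back once the ring is closed? For the fluorinated pair the calculation has a reaction energy of -39.2 kcal/mol in electronic energy between the separate, relaxed molecules of the two sides at ωB97M-V/def2-TZVP//B3LYP-D3(BJ)/def2-SVP in the gas phase for the difluoromethyl member and a reaction energy of -38.6 kcal/mol in electronic energy between the separate, relaxed molecules of the two sides at ωB97M-V/def2-TZVP//B3LYP-D3(BJ)/def2-SVP in the gas phase for the trifluoromethyl member. The three ring-bearing members stand at a reaction energy of -36.3 kcal/mol in electronic energy between the separate, relaxed molecules of the two sides at ωB97M-V/def2-TZVP//B3LYP-D3(BJ)/def2-SVP in the gas phase for the oxazol-2-yl member, a reaction energy of -38.0 kcal/mol in electronic energy between the separate, relaxed molecules of the two sides at ωB97M-V/def2-TZVP//B3LYP-D3(BJ)/def2-SVP in the gas phase for the 4-pyridyl member and a reaction energy of -38.5 kcal/mol in electronic energy between the separate, relaxed molecules of the two sides at ωB97M-V/def2-TZVP//B3LYP-D3(BJ)/def2-SVP in the gas phase for the 3-pyridyl member.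

Now one distance at the saddle point. O1-C8 closes onto the carbon with the two methyl groups, while C5-C9 closes onto the carbon with the varied group. How long is O1-C8 in each member? In rising order of the length of O1-C8 at the transition state: the oxazol-2-yl member, 2.16 Å; the 4-pyridyl member, 2.25 Å, and the 3-pyridyl member, 2.26 Å, and the trifluoromethyl member, 2.26 Å, about the same; the difluoromethyl member, 2.34 Å.

Next comes a scale for how much of each bond change is done at that point. The bond orders are of Wiberg's kind, in the IAO basis, at B3LYP-D3(BJ)/def2-SVP. How far along the path does the saddle point stand? The transition state is early in all five members. And how evenly do the two new bonds come in? In rising order of the synchronicity at the transition state: the difluoromethyl member, 0.81, and the 3-pyridyl member, 0.84, and the 4-pyridyl member, 0.86, and the trifluoromethyl member, 0.86, about the same; the oxazol-2-yl member, 0.95.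

Look at the two new bonds one member at a time. C5-C9 stands at 37% of its change in bond order at the transition state of the difluoromethyl member, and O1-C8 stands at 25% of its change in bond order. Turning to the trifluoromethyl group, C5-C9 stands at 37% of its change in bond order at the transition state of the trifluoromethyl member, and O1-C8 stands at 28% of its change in bond order. With the nitrogen opposite the attachment carbon, C5-C9 stands at 39% of its change in bond order at the transition state of the 4-pyridyl member, and O1-C8 stands at 29% of its change in bond order. With the nitrogen one carbon away from it, C5-C9 stands at 39% of its change in bond order at the transition state of the 3-pyridyl member, and O1-C8 stands at 28% of its change in bond order. That leaves the oxazol-2-yl member. C5-C9 stands at 36% of its change in bond order at the transition state of the oxazol-2-yl member, and O1-C8 stands at 33% of its change in bond order. C5-C9 and O1-C8 are about equally far along at the transition state of the oxazol-2-yl member.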